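Notes to self on this step, worked from the drawing: `COC(=O)[CH2:8][C:4](C)(C)[N+:1](=[O:2])[O-:5]>>COC(=O)[CH:8]=[C:4](C)C.[N:1](=[O:2])[OH:5]`. C4 carries two methyl groups and the nitro group, whose nitrogen is N1. Its neighbour C8 is a methylene carbon that carries the methyl ester group, and H8 is one of the two hydrogens on C8.

The step drawn here, read from left to right, is a five-centre loss of nitrous acid from a nitroalkane.

Bookkeeping: two bonds break, H8-C8 and C4-N1, and one forms, H8-O5. O5 is one of the two nitro oxygens. C8-C4 rises to a double bond. Open questions: how long are the three bonds at the saddle point, how far has each come, and where does the saddle point lie between the two ends? How high is the climb, and where does the step end?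

Geometry comes next. The optimised saddle point has lengths of 1.22 Å for H8-O5 and 1.43 Å for H8-C8 and 2.12 Å for C4-N1 at the transition state. For comparison, the reactant end has H8-C8 at 1.10 Å at the reactant end of the path and C4-N1 at 1.55 Å.

Convention for what comes next: the bond orders are of Wiberg's kind, in the IAO basis and the charges are IAO charges, at B3LYP-D3(BJ)/def2-SVP. The saddle point carries H8-O5 with a bond order of 0.46 at the transition state, H8-C8 with a bond order of 0.37 and C4-N1 with a bond order of 0.29. On average the three forming and breaking bonds stand at 62% of their change in bond order, and this is a late transition state. How do the two breaking bonds compare? At the transition state, C4-N1 and H8-C8 are about equally far along. And the two bonds to H8 along the path? Along the path H8-C8 and H8-O5 change together. The path has a single stage.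

The calculation finds a single imaginary frequency of 1426i cm-1. Which bonds stretch in that mode? H8-C8 makes up 53% of the stretching of the three forming and breaking bonds in the imaginary mode, H8-O5 makes up 47% of the stretching of the three forming and breaking bonds in the imaginary mode, and C4-N1 makes up 0% of the stretching of the three forming and breaking bonds in the imaginary mode.

Does H8 carry more positive charge in transit than on C8 at the start? Set side by side, the values are 0.16 e on H8 at the reactant end of the path and 0.30 e on H8 at the transition state.

Now the energies. Here the level is ωB97M-V/def2-TZVP//B3LYP-D3(BJ)/def2-SVP in the gas phase, energies are told in enthalpy and a barrier is measured from the minimum at the reactant end of the path, save where something else is named. The climb to the saddle point comes out as a 37.4 kcal/mol barrier in enthalpy above the minimum at the reactant end of the path at ωB97M-V/def2-TZVP//B3LYP-D3(BJ)/def2-SVP in the gas phase. And where does the step end? It closes with a 12.8 kcal/mol reaction energy in enthalpy between the minima at the two ends of the path at ωB97M-V/def2-TZVP//B3LYP-D3(BJ)/def2-SVP in the gas phase.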